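`[H]/[N:4]=[C:6](\C)[C:2](=O)[CH2:9][C:3]#[N:5]`

Student: What happens in this step, and how high is its barrier at each level used?

Begin with the bonds. C2-N4 forms and C6-N5 forms, while C9-C2 breaks. The starting molecule is `[H]/[N:4]=[C:6](\C)[C:2](=O)[CH2:9][C:3]#[N:5]`. Its imine carbon C6 carries a methyl group and is joined to the carbonyl carbon C2. On the other side of C2 stands the methylene carbon C9, which holds the cyano group made of C3 and N5. The product is `C[C:6]1([N:5]=[C:3]=[CH2:9])[NH:4][C:2]1=O`. In it N4, C6 and C2 make up a ring of three atoms, with the carbonyl oxygen still on C2 and the hydrogen still on N4.

Now follow the remaining bonds through the drawn structures. C6-N4 drops to a single bond. C3-N5 drops to a double bond, and C9-C3 rises to a double bond. The cyano nitrogen N5 ends up attached to C6, so the fragment of C9, C3 and N5 has left C2 and has come back on through its other end. At the saddle point the reacting atoms form a ring of six atoms.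

So three sigma bonds are rearranged in the same step, and a small ring is built. How high is the climb to such a saddle point? What does the product cost against the starting molecule? And how does the barrier differ when other levels are applied to the same optimised structures?

One convention comes ahead of any number: energies are given in electronic energy at B3LYP-D3(BJ)/def2-SVP in the gas phase, unless something else is named, and a barrier is counted from the minimum at the reactant end of the path. For the climb, the calculation finds an 87.4 kcal/mol barrier in electronic energy above the minimum at the reactant end of the path at B3LYP-D3(BJ)/def2-SVP in the gas phase. Between the two ends of the path lies a 40.9 kcal/mol reaction energy in electronic energy between the minima at the two ends of the path at B3LYP-D3(BJ)/def2-SVP in the gas phase.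

Next comes the level named alike but for the dispersion term, as a single point. Here the result is an 87.9 kcal/mol barrier in electronic energy above the minimum at the reactant end of the path at B3LYP/def2-SVP//B3LYP-D3(BJ)/def2-SVP in the gas phase. Set against the geometry's own level, in electronic energy in the gas phase, the change from B3LYP-D3(BJ)/def2-SVP to B3LYP/def2-SVP//B3LYP-D3(BJ)/def2-SVP moves the barrier, counted from the minimum at the reactant end of the path, by 0.6 kcal/mol, which counts as about the same. The matching single points yield a 40.0 kcal/mol reaction energy in electronic energy between the minima at the two ends of the path at B3LYP/def2-SVP//B3LYP-D3(BJ)/def2-SVP in the gas phase.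

The remaining level has another name in both of its parts. The computed value is an 89.7 kcal/mol barrier in electronic energy above the minimum at the reactant end of the path at M06-2X/def2-TZVP//B3LYP-D3(BJ)/def2-SVP in the gas phase, and the ends of the path are separated by a 42.6 kcal/mol reaction energy in electronic energy between the minima at the two ends of the path at M06-2X/def2-TZVP//B3LYP-D3(BJ)/def2-SVP in the gas phase. As for the shift, in electronic energy in the gas phase, the change from B3LYP-D3(BJ)/def2-SVP to M06-2X/def2-TZVP//B3LYP-D3(BJ)/def2-SVP raises the barrier, counted from the minimum at the reactant end of the path, by 2.3 kcal/mol.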